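The bonds to be made in `COC[N:5]=[N+:3]=[N-:8].C[C:1](C1CC1)=[CH2:2]>>COC[N:5]1[N:3]=[N:8][C@:1](C)(C2CC2)[CH2:2]1` are N5-C2 and N8-C1. The drawing shows no bond cut outright. C2-C1 drops to a single bond, and N5-N3 drops to a single bond. On the left, N5 carries the methoxymethyl group and is double-bonded to N3, which bears a formal plus charge, while N8 at the open end of the chain bears a formal minus charge. In the alkene, C2 is a plain methylene end, and C1 holds a methyl group and a cyclopropyl ring. On the right, N5, N3, N8, C1 and C2 make up a five-membered ring, with a double bond between N3 and N8 and the formal charges gone. The nitrogen with the methoxymethyl group is now joined to the methylene carbon, and the open end of the chain is joined to the carbon with the methyl group and the cyclopropyl ring.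

As drawn, from left to right, this step is a 1,3-dipolar cycloaddition of an azide to an alkene.

When I plan a route around a step like this, I want a figure for its barrier, and I want to know whose figure it is. The saddle point, where the reacting atoms form a ring of five atoms, and the minima on both sides were optimised at B3LYP-D3(BJ)/def2-SVP. Every other level here is a single point on those optimised structures. How high is the barrier? How far does the figure differ from one level to another?

Here the level is B3LYP-D3(BJ)/def2-SVP in the gas phase, energies are told in electronic energy and a barrier is measured from the separated molecules, save where something else is named. The calculation puts the step at a 14.9 kcal/mol barrier in electronic energy above the separated molecules at B3LYP-D3(BJ)/def2-SVP in the gas phase. The first single point gives a 21.5 kcal/mol barrier in electronic energy above the separated molecules at ωB97M-V/def2-TZVP//B3LYP-D3(BJ)/def2-SVP in the gas phase. With a change of functional name and the same basis set, the figure is a 23.4 kcal/mol barrier in electronic energy above the separated molecules at ωB97X-D/def2-TZVP//B3LYP-D3(BJ)/def2-SVP in the gas phase. Then a change of basis set brings a 20.4 kcal/mol barrier in electronic energy above the separated molecules at ωB97X-D/6-311+G(d,p)//B3LYP-D3(BJ)/def2-SVP in the gas phase.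

What about the whole step, from the separate azide and alkene to the ring? The optimised structures give a reaction energy that comes to -31.8 kcal/mol in electronic energy between the separate, relaxed molecules of the two sides at B3LYP-D3(BJ)/def2-SVP in the gas phase. The first single point has a reaction energy that comes to -34.3 kcal/mol in electronic energy between the separate, relaxed molecules of the two sides at ωB97M-V/def2-TZVP//B3LYP-D3(BJ)/def2-SVP in the gas phase. Next comes a reaction energy that comes to -31.3 kcal/mol in electronic energy between the separate, relaxed molecules of the two sides at ωB97X-D/def2-TZVP//B3LYP-D3(BJ)/def2-SVP in the gas phase. The remaining level gives a reaction energy that comes to -35.1 kcal/mol in electronic energy between the separate, relaxed molecules of the two sides at ωB97X-D/6-311+G(d,p)//B3LYP-D3(BJ)/def2-SVP in the gas phase.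

Now each barrier goes beside the one from the geometry's own level. Taking the levels in the same order, in electronic energy in the gas phase, the change from B3LYP-D3(BJ)/def2-SVP to ωB97M-V/def2-TZVP//B3LYP-D3(BJ)/def2-SVP raises the barrier, counted from the separated molecules, by 6.6 kcal/mol. Next, in electronic energy in the gas phase, the change from B3LYP-D3(BJ)/def2-SVP to ωB97X-D/def2-TZVP//B3LYP-D3(BJ)/def2-SVP raises the barrier, counted from the separated molecules, by 8.5 kcal/mol. Finally, in electronic energy in the gas phase, the change from B3LYP-D3(BJ)/def2-SVP to ωB97X-D/6-311+G(d,p)//B3LYP-D3(BJ)/def2-SVP raises the barrier, counted from the separated molecules, by 5.5 kcal/mol.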